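I begin with what the forecaster could see. It had the drawn structures, the list of bonds that change, and the questions. It had no number from any calculation. I put myself in the same seat and read the structures.

The reactant is `C[NH:8][C:2](=O)[CH2:7]O`. N8 carries a methyl group and H8. N8 is bonded to the carbonyl carbon C2. C2 is bonded to C7, a methylene carbon that bears a hydroxyl group. The products are `C[N:8]=[C:2]=O` and `O[CH3:7]`. I write the whole change down once: `C[NH:8][C:2](=O)[CH2:7]O>>C[N:8]=[C:2]=O.O[CH3:7]`.

Now I count the bonds. N8-H8 breaks. C2-C7 breaks. C7-H8 forms. That makes two bonds that break and one that forms. The reacting atoms are H8, N8, C2 and C7, and at the transition state they form a ring of four atoms. I commit to that much and move on.

Next, the forecaster's reasoning toward a barrier. The forecaster reasoned that a hydrogen shift inside a four-membered ring should be costly. It reasoned that H8 would have to move between two atoms set in a one-three relation, so that the angles at H8 should be badly bent. Overlap in the new bond to carbon was expected to be poor. The forecaster thought that the hydroxyl group on C7 might help somewhat, because C7 should take on carbanion-like character. The methyl group on N8 was expected to matter only mildly. The forecaster concluded that the barrier should be very high all the same.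

Then its geometry. The forecaster expected C2-C7 to be stretched markedly at the saddle point but not entirely broken. It expected N8-H8 to be elongated too. The forecaster judged that both cleavage and hydrogen transfer would be advanced while the product geometry would not be reached. Its guess for the transition state was central.

That is the forecast. Now I need the calculation.

The energies at B97-D3/def2-mSVP are electronic energies in the gas phase, each side as the set optimised it, the molecules of a side together as one complex: the energies and the saddle point come from the data set of Grambow, Pattanaik and Green, which checked that the motion of the imaginary mode fits the bonds that change and reports no path followed down from the saddle point. Ours, at B3LYP-D3(BJ)/def2-SVP on the set's geometries, are the bond orders (Wiberg, IAO basis), the IAO charges and any energy named at that level.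

I take the geometry before any energy. My opening question is how long C2-C7 is. I find a C2-C7 distance of 1.54 Å in the reactant. The optimised saddle point has a C2-C7 distance of 2.10 Å at the transition state. On this carbon-carbon distance: the forecast of 2.10 Å for C2-C7 was exactly right, which counts as a hit.

I turn to the hydrogen and the nitrogen that bears it. Here there is an N8-H8 distance of 1.02 Å in the reactant. The saddle-point structure shows an N8-H8 distance of 1.31 Å at the transition state. The forecast of 1.35 Å for N8-H8 was 0.04 Å too long, which counts as a hit.

The other side of H8 is C7. The same structure has a C7-H8 distance of 1.43 Å. For reference I note a C7-H8 distance of 1.11 Å in the products' complex.

Is this a true saddle point? The frequencies show a single imaginary frequency of 1885i cm-1.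

How much carbanion-like charge is there to read? I set the two charges on C7 side by side: a charge of -0.09 e on C7 in the reactant, and a charge of -0.27 e on C7 at the transition state.

Now how far each bond has come, in bond orders. For the breaking bonds: C2-C7 has made 64% of its change in bond order, and N8-H8 has made 55% of its change in bond order. For the forming one: C7-H8 has made 34% of its change in bond order. C2-C7 is further along than C7-H8 at the transition state. The fourth bond of the ring, the one between nitrogen and carbonyl carbon, shows a bond order of 1.53 for N8-C2 at the transition state. I want one figure for the whole ring: on average the three forming and breaking bonds stand at 51% of their change in bond order. As to where the saddle point stands: the blind forecast that the transition state would be central holds: this is a central transition state.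

Only the energies are left. Between the two sides the calculation gives a 9.9 kcal/mol reaction energy. For the way back I note a reverse barrier of 74.3 kcal/mol above the products' complex. The forward climb comes out as an 84.2 kcal/mol barrier above the reactant. Set beside that height, the blind forecast of 68.0 kcal/mol for the barrier was 16.2 kcal/mol too low.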